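Let us start with the ring of atoms in which the bonds change, and write the step on the board: `CS[C:3](=[S:9])[O:5][C@H:6](CCCOC(C)=O)[CH3:2]>>CS[C:3]([SH:9])=[O:5].CC(=O)OCCC[CH:6]=[CH2:2]`. At the saddle point the reacting atoms H2, S9, C3, O5, C6 and C2 form a ring of six. As drawn, from left to right, this step is a Chugaev elimination.

We read the drawing atom by atom. S9 is the sulfur double-bonded to C3, and C3 also carries a methylsulfanyl group and O5. O5 is bonded to C6, a carbon that bears a methyl group, C2, and the chain with the acetate ester at its end. On the right of the arrow the former H2 stands on S9, so H2-S9 forms and H2-C2 breaks. C6-O5 breaks as well. C2-C6 rises to a double bond, and this gives the terminal alkene, with the ester group as it was. In the small molecule that leaves, O5-C3 rises to a double bond and C3-S9 drops to a single bond.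

The saddle point and the minima on both sides are optimised at B3LYP-D3(BJ)/def2-SVP, and every other level we use is a single point on those geometries. How high is the barrier for this reorganisation? How far does the number differ from level to level? And what happens to the reaction energy?

The setting, unless another is named: electronic energy, B3LYP-D3(BJ)/def2-SVP, the gas phase, with a barrier measured from the reactant at its lowest located minimum.

We take the shifts before the barriers, beginning with the two levels that share a basis set. For the first of this pair, with B3LYP-D3(BJ)/def2-SVP as the reference, B3LYP/6-31G(d)//B3LYP-D3(BJ)/def2-SVP gives a barrier, counted from the reactant at its lowest located minimum, that is 3.5 kcal/mol higher, in electronic energy in the gas phase. For its partner, with B3LYP-D3(BJ)/def2-SVP as the reference, B3LYP-D3(BJ)/6-31G(d)//B3LYP-D3(BJ)/def2-SVP gives a barrier, counted from the reactant at its lowest located minimum, that is 1.1 kcal/mol higher, in electronic energy in the gas phase. The next pair has one functional in common and two different basis sets. Here with B3LYP-D3(BJ)/def2-SVP as the reference, M06-2X/6-311+G(d,p)//B3LYP-D3(BJ)/def2-SVP gives a barrier, counted from the reactant at its lowest located minimum, that is 6.9 kcal/mol higher, in electronic energy in the gas phase. Its partner stands beside it: with B3LYP-D3(BJ)/def2-SVP as the reference, M06-2X/def2-TZVP//B3LYP-D3(BJ)/def2-SVP gives a barrier, counted from the reactant at its lowest located minimum, that is 8.1 kcal/mol higher, in electronic energy in the gas phase. One level remains, and its basis set is that of the geometry's own level. For this one, with B3LYP-D3(BJ)/def2-SVP as the reference, ωB97X-D/def2-SVP//B3LYP-D3(BJ)/def2-SVP gives a barrier, counted from the reactant at its lowest located minimum, that is 6.2 kcal/mol higher, in electronic energy in the gas phase.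

Now the barriers themselves, in the same order, with the geometry's own level at the head. Keeping the structures of the saddle point and of the minima on both sides as B3LYP-D3(BJ)/def2-SVP gave them, the barrier in electronic energy above the reactant at its lowest located minimum in the gas phase is 35.0 kcal/mol at B3LYP-D3(BJ)/def2-SVP, 38.5 kcal/mol at B3LYP/6-31G(d), 36.1 kcal/mol at B3LYP-D3(BJ)/6-31G(d), 41.9 kcal/mol at M06-2X/6-311+G(d,p), 43.1 kcal/mol at M06-2X/def2-TZVP and 41.2 kcal/mol at ωB97X-D/def2-SVP.

The reaction energies get a column of their own on the board. At its head we write a 21.1 kcal/mol reaction energy in electronic energy between the separate, relaxed molecules of the two sides at B3LYP-D3(BJ)/def2-SVP in the gas phase. Under it we put a 15.0 kcal/mol reaction energy in electronic energy between the separate, relaxed molecules of the two sides at B3LYP/6-31G(d)//B3LYP-D3(BJ)/def2-SVP in the gas phase. The column continues with a 24.1 kcal/mol reaction energy in electronic energy between the separate, relaxed molecules of the two sides at B3LYP-D3(BJ)/6-31G(d)//B3LYP-D3(BJ)/def2-SVP in the gas phase. Next comes a 19.8 kcal/mol reaction energy in electronic energy between the separate, relaxed molecules of the two sides at M06-2X/6-311+G(d,p)//B3LYP-D3(BJ)/def2-SVP in the gas phase. Then we have an 18.2 kcal/mol reaction energy in electronic energy between the separate, relaxed molecules of the two sides at M06-2X/def2-TZVP//B3LYP-D3(BJ)/def2-SVP in the gas phase. The column ends with a 21.2 kcal/mol reaction energy in electronic energy between the separate, relaxed molecules of the two sides at ωB97X-D/def2-SVP//B3LYP-D3(BJ)/def2-SVP in the gas phase.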